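A: Watch the bonds around the alkene in this step. `[CuH:4]<-1(<-[P](C)(C)C)(<-[CH:5](Cn2sc(=O)n(Cc3ccccc3)c2=O)=[CH2:2]1)<-[P:3](C)(C)C>>[Cu:4]([C@@H:5]([CH3:2])Cn1c(=O)n(Cc2ccccc2)c(=O)s1)(<-[P](C)(C)C)<-[P:3](C)(C)C`. As drawn, C2-H4 forms while Cu4-H4 and Cu4-C2 break.

B: At the outset H4 sits on Cu4, and C2 is the terminal carbon of the alkene C5-C2. C5 carries a methylene group that leads to a ring nitrogen. That ring is built from sulfur, nitrogen and carbon, bears carbonyl groups, and has a benzyl group on its other nitrogen.

A: The change drawn is an insertion of an alkene into a copper-hydrogen bond that leaves copper on the inner carbon.

B: What sits on the metal?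

A: In the starting complex Cu4 holds two trimethylphosphine ligands. Each phosphorus carries three methyl groups, and P3 is the labelled one. Cu4 also carries the hydride H4 and the alkene. Arrows in the drawing mark atoms through which ligands lend electrons to the metal, and arrows from neighbouring carbons stand for one side-on hold.

B: Which end of the alkene takes Cu4, and who decided that?

A: The drawing fixed the direction of addition, the calculation did not find it, and the direction that puts Cu4 on C2 is not told here.

B: Was any other group in the molecule tried?

A: No other reactive group of the molecule was examined.

B: Which spin state was used?

A: The complex was taken as a singlet at all three points.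

B: Now the shapes.

A: The source of the energies and geometries is OrbMol v2, a neural network potential; OrbMol v2 imitates ωB97M-V/def2-TZVPD, and a small network trained at that level on similar steps corrected geometries and energies alike.

B: Has H4 left the metal at the top?

A: Cu4-H4 is 1.61 Å both at the outset and at the top, and C2-H4 passes from 1.73 Å at the top to 1.09 Å at the finish.

B: What about C2 and the metal, and the alkene itself?

A: At the outset Cu4-C2 is 2.14 Å, at the top 2.10 Å, at the finish 2.97 Å. At the outset C5-C2 is 1.36 Å, at the top 1.42 Å, at the finish 1.53 Å.

B: What holds Cu4 at the finish?

A: Cu4-C5 is 2.03 Å at the finish. At the top Cu4-P3 is 2.29 Å, at the finish 2.27 Å. In the final drawing C2 is a methyl group carrying the former H4, and C5 is a stereocentre bearing Cu4, C2, a hydrogen and the methylene group. Both phosphines remain on Cu4, and the ring with its benzyl group appears unchanged.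

B: Now the energies.

A: The zero is the first minimum, in gas-phase electronic energy. The path climbs an 8.7 kcal/mol barrier. The barrier is that of one initial conformer.

B: And the finish?

A: Counted from the start, the final form is 22.9 kcal/mol lower. From there the path faces a barrier that comes to 31.6 kcal/mol for the way back.

B: One caution for the reader: zero-point energy is not part of the electronic energies, while a hydrogen moves in this step.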